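`CC1(C#N)CC[C:4](=[O+:8][O-:5])CC1`

Look first at the carbon that reacts, C4. It is a member of a six-membered ring, and both of its ring neighbours are methylene groups. Three ring bonds away from C4 you find a carbon that bears a methyl group and a cyano group, so neither of those two groups stands on C4 or next to it. And what does C4 itself carry? It has a double bond to O8, which has a formal positive charge, and O8 is bonded in turn to O5, which has a formal negative charge. That gives you a chain of three atoms, with both charges on the two oxygens.

Here is the step as drawn: `CC1(C#N)CC[C:4](=[O+:8][O-:5])CC1>>CC1(C#N)CC[C:4]2(CC1)[O:8][O:5]2`

As drawn, from left to right, this step is a closure of a carbonyl oxide to a dioxirane.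

What has to change? The bond C4-O5 forms, and C4-O8 drops to a single bond. The bond between the two oxygens stays, both formal charges are gone from the drawing, and a three-membered ring now stands on C4 beside the six-membered one.

Where do the structures come from? The saddle point and the minima on both sides were optimised at B3LYP-D3(BJ)/def2-SVP in the gas phase, and every other level here is a single point on those geometries. So two questions are open for you. How high is the barrier to this closure? And how far does that number differ from one level to the next? What follows is electronic energy at B3LYP-D3(BJ)/def2-SVP in the gas phase, with each barrier counted from the reactant at its lowest located minimum, wherever nothing else is named.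

Take the shifts before the barriers themselves, and take the levels by their names: the same functional with another basis set, then the other two functionals. What does the change of basis set do?

In electronic energy in the gas phase, the change from B3LYP-D3(BJ)/def2-SVP to B3LYP-D3(BJ)/def2-TZVP//B3LYP-D3(BJ)/def2-SVP lowers the barrier, counted from the reactant at its lowest located minimum, by 1.1 kcal/mol.

What about M06-2X/def2-TZVP, with that same basis set?

In electronic energy in the gas phase, the change from B3LYP-D3(BJ)/def2-SVP to M06-2X/def2-TZVP//B3LYP-D3(BJ)/def2-SVP moves the barrier, counted from the reactant at its lowest located minimum, by 0.8 kcal/mol: the two values count as about the same.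

And ωB97X-D/def2-SVP, which goes back to the basis set of the geometries?

In electronic energy in the gas phase, the change from B3LYP-D3(BJ)/def2-SVP to ωB97X-D/def2-SVP//B3LYP-D3(BJ)/def2-SVP raises the barrier, counted from the reactant at its lowest located minimum, by 1.1 kcal/mol.

Now you can write down the heights, in the same order of levels. The barrier in electronic energy above the reactant at its lowest located minimum in the gas phase, always with the saddle point and the minima on both sides as optimised at B3LYP-D3(BJ)/def2-SVP, comes to 21.5 kcal/mol at B3LYP-D3(BJ)/def2-SVP, 20.4 kcal/mol at B3LYP-D3(BJ)/def2-TZVP, 20.7 kcal/mol at M06-2X/def2-TZVP and 22.6 kcal/mol at ωB97X-D/def2-SVP.

What about the other end of the path, the product set against the reactant? Start again from the level of the geometries, where the step has a reaction energy that comes to -21.5 kcal/mol in electronic energy between the reactant and the product, each at its lowest located minimum at B3LYP-D3(BJ)/def2-SVP in the gas phase. Next in the same order stands a reaction energy that comes to -19.5 kcal/mol in electronic energy between the reactant and the product, each at its lowest located minimum at B3LYP-D3(BJ)/def2-TZVP//B3LYP-D3(BJ)/def2-SVP in the gas phase. Then comes a reaction energy that comes to -27.8 kcal/mol in electronic energy between the reactant and the product, each at its lowest located minimum at M06-2X/def2-TZVP//B3LYP-D3(BJ)/def2-SVP in the gas phase. Last of the four you have a reaction energy that comes to -25.8 kcal/mol in electronic energy between the reactant and the product, each at its lowest located minimum at ωB97X-D/def2-SVP//B3LYP-D3(BJ)/def2-SVP in the gas phase.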